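`c1cncc(-[c:7]2[cH:10]cc[c:2]([O:6][CH2:5][CH:11]=[CH2:9])[cH:3]2)c1`

Two bonds carry this step. C3-C9 forms. O6-C5 breaks. I start from `c1cncc(-[c:7]2[cH:10]cc[c:2]([O:6][CH2:5][CH:11]=[CH2:9])[cH:3]2)c1`, an allyl ether on a benzene ring that also bears a pyridyl group at C7. O6 sits on C2, and C3 is the ring carbon between C2 and C7. The allyl chain runs O6, C5, C11, C9, so C9 is its free end.

I commit to the bookkeeping. C9 attaches to C3 while C5 lets go of O6. C2-O6 rises to a double bond, a carbonyl group. C5-C11 rises to a double bond. C11-C9 drops to a single bond. The allyl group has turned end for end. C3 now carries four substituents, a hydrogen among them, and the product is the dienone `C1=C[CH:10]=[C:7](c2cccnc2)[C@@H:3]([CH2:9][CH:11]=[CH2:5])[C:2]1=[O:6]`.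

Now the saddle point. C3, C2, O6, C5, C11 and C9 form a six-membered ring there, and its shape is a boat. C10-C7 changes as well, and that bond lies outside the ring.

What is open? How high is the barrier? What does the reaction energy come to? How far does each number differ from one level to another?

I need a convention before any energy. In what comes next, barriers are counted from the reactant at its lowest located minimum; unless something else is named they are given in electronic energy, in the gas phase, at B3LYP-D3(BJ)/def2-SVP. The saddle point and both minima were optimised at that level, and every other level is a single point on those structures.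

At the geometry's own level I have a barrier of 37.2 kcal/mol in electronic energy above the reactant at its lowest located minimum at B3LYP-D3(BJ)/def2-SVP in the gas phase. The product side comes with a 9.1 kcal/mol reaction energy in electronic energy between the separate, relaxed molecules of the two sides at B3LYP-D3(BJ)/def2-SVP in the gas phase.

Next I take away the dispersion term and keep the rest. That leaves a barrier of 41.1 kcal/mol in electronic energy above the reactant at its lowest located minimum at B3LYP/def2-SVP//B3LYP-D3(BJ)/def2-SVP in the gas phase. Put as a shift, at B3LYP-D3(BJ)/def2-SVP, in electronic energy, the D3(BJ) dispersion term lowers the barrier, counted from the reactant at its lowest located minimum, by 3.8 kcal/mol.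

Next the other basis set, again with the dispersion term absent. The calculation gives a barrier of 39.5 kcal/mol in electronic energy above the reactant at its lowest located minimum at B3LYP/6-31G(d)//B3LYP-D3(BJ)/def2-SVP in the gas phase. Against the geometry's own level, in electronic energy in the gas phase, the change from B3LYP-D3(BJ)/def2-SVP to B3LYP/6-31G(d)//B3LYP-D3(BJ)/def2-SVP raises the barrier, counted from the reactant at its lowest located minimum, by 2.3 kcal/mol.

Now the range-separated levels, one basis set after another. As a beginning, in electronic energy in the gas phase, the change from B3LYP-D3(BJ)/def2-SVP to ωB97X-D/def2-SVP//B3LYP-D3(BJ)/def2-SVP raises the barrier, counted from the reactant at its lowest located minimum, by 8.7 kcal/mol. With the other basis set, in electronic energy in the gas phase, the change from B3LYP-D3(BJ)/def2-SVP to ωB97X-D/def2-TZVP//B3LYP-D3(BJ)/def2-SVP raises the barrier, counted from the reactant at its lowest located minimum, by 6.8 kcal/mol. The reaction energy there is a 7.7 kcal/mol reaction energy in electronic energy between the separate, relaxed molecules of the two sides at ωB97X-D/def2-TZVP//B3LYP-D3(BJ)/def2-SVP in the gas phase.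

One level remains. It yields a barrier of 44.5 kcal/mol in electronic energy above the reactant at its lowest located minimum at ωB97M-V/def2-TZVP//B3LYP-D3(BJ)/def2-SVP in the gas phase. For the shift, in electronic energy in the gas phase, the change from B3LYP-D3(BJ)/def2-SVP to ωB97M-V/def2-TZVP//B3LYP-D3(BJ)/def2-SVP raises the barrier, counted from the reactant at its lowest located minimum, by 7.3 kcal/mol.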